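`C[c:4]1[n:2][n:9](C2CCCC2)[c:8](=O)[o:3]1`

Two bonds, C4-O3 and N9-C8, are the ones to look for in `C[c:4]1[n:2][n:9](C2CCCC2)[c:8](=O)[o:3]1>>C[C:4]#[N+:2][N-:9]C1CCCC1.O=[C:8]=[O:3]`: both break. As drawn, from left to right, this step is a loss of carbon dioxide from a 1,3,4-oxadiazol-2(3H)-one to a nitrile imine. The left side is a single molecule, `C[c:4]1[n:2][n:9](C2CCCC2)[c:8](=O)[o:3]1`, a five-membered ring of C4, N2, N9, C8 and O3. C4 carries a methyl group and is drawn double to N2, N2 is joined to N9, and N9 carries a cyclopentyl group. C8 is the carbonyl carbon of the ring, with an exocyclic oxygen, and O3 is the ring oxygen between C8 and C4. The right side is two separate molecules. One is the open chain `C[C:4]#[N+:2][N-:9]C1CCCC1`, which holds C4, N2 and N9 with their methyl and cyclopentyl groups at its two ends. The other is `O=[C:8]=[O:3]`, carbon dioxide, built from C8, O3 and the exocyclic oxygen. The product side has no new bond between atoms that were apart in the reactant. C4-N2 is drawn as a triple bond in the chain, with a formal positive charge on N2 and a formal negative charge on N9. C8-O3 rises to a double bond, and C8 now has the two oxygens as its partners.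

One set of geometries, optimised at B3LYP-D3(BJ)/def2-SVP, serves both levels; the comparison is of electronic energies in the gas phase; reaction energies are differences between the separate, relaxed molecules of the two sides. The reaction energy of this step is 50.6 kcal/mol at B3LYP-D3(BJ)/def2-SVP, 43.4 kcal/mol at B3LYP-D3(BJ)/def2-TZVP: a shift of -7.2 kcal/mol. Among the 111 steps counted for this class, the shift has its median at -7.5 kcal/mol; -7.9 kcal/mol to -6.9 kcal/mol holds eight of ten; this step is among those counted and lies inside that span. For a further step of this class, take 7.5 kcal/mol off its reaction energy at B3LYP-D3(BJ)/def2-SVP to estimate the one at B3LYP-D3(BJ)/def2-TZVP, give or take 0.6 kcal/mol, that span's farthest reach from its median; what the margin covers is the shift's spread among the counted steps, not the error of either level. For this step the rule yields 50.6 kcal/mol less 7.5 kcal/mol, that is 43.1 kcal/mol; the calculation at B3LYP-D3(BJ)/def2-TZVP has 43.4 kcal/mol; the two values lie 0.3 kcal/mol apart, inside the margin.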